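I start from the drawing: `CC(C)(C)[C+]([CH:1]=[CH2:7])[C:6](C(F)(F)F)=[CH2:2]>>CC(C)(C)C1=[C:6](C(F)(F)F)[CH2:2][CH2:7][CH+:1]1`. The formal positive charge sits on a carbon that carries a tert-butyl group. That carbon also holds C1 and C6. C6 bears the trifluoromethyl group and is double-bonded to the methylene end C2. C1 is double-bonded to the methylene end C7. C7 is joined to C2 on the right-hand side, so a ring closes. That ring has five atoms as drawn.

The step drawn here, read from left to right, is a 4 pi electrocyclic ring closure of a pentadienyl cation.

C7-C2 forms. C7-C1 drops to a single bond. C6-C2 drops to a single bond. In the product, C6 is double-bonded to the carbon with the tert-butyl group, and the positive charge sits on C1.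

Now the saddle point. How long is the forming bond there? The calculation has C7-C2 measuring 2.22 Å at the transition state and C7-C2 measuring 1.52 Å at the product end of the path.

How far has each bond moved? I fix the terms here: the charges are IAO charges and the bond orders are of Wiberg's kind, in the IAO basis, at B3LYP-D3(BJ)/def2-SVP. The new bond stands at a bond order of 0.35 for C7-C2 at the transition state, and C7-C2 has covered 31% of the way to its product bond order. The two drawn double bonds show a bond order of 1.47 for C7-C1 and a bond order of 1.48 for C6-C2.

Does charge shift on the two methylene ends? C7 carries a charge of -0.10 e on C7 at the reactant end of the path and a charge of -0.14 e on C7 at the transition state. C2 carries a charge of -0.17 e on C2 at the reactant end of the path and a charge of -0.17 e on C2 at the transition state.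

Where on the path does this point lie? The saddle point is early, and the path has a single stage.

Now the energy, and I fix the convention: unless something else is named, an energy here is an electronic energy at PBE0-D3(BJ)/def2-TZVP on geometries from B3LYP-D3(BJ)/def2-SVP in the gas phase, and a barrier is counted from the minimum at the reactant end of the path. How high is the climb? The computed step has a barrier of 4.9 kcal/mol in electronic energy above the minimum at the reactant end of the path at PBE0-D3(BJ)/def2-TZVP//B3LYP-D3(BJ)/def2-SVP in the gas phase. Where does the step end? It ends at a reaction energy of -26.2 kcal/mol in electronic energy between the minima at the two ends of the path at PBE0-D3(BJ)/def2-TZVP//B3LYP-D3(BJ)/def2-SVP in the gas phase.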